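Bonds to account for in `N#C[C:2]#[CH:7].C[S:6][OH:4]>>C[S@@:6](/[CH:7]=[CH:2]/C#N)=[O:4]`: C2-H4 and C7-S6 form, O4-H4 breaks. As drawn, from left to right, this step is a syn addition of a sulfenic acid to an alkyne over five centres, giving the vinyl sulfoxide. The alkyne `N#C[C:2]#[CH:7]` has the triple bond C2-C7, with the cyano group on C2 and a hydrogen on C7. In the sulfenic acid `C[S:6][OH:4]`, S6 carries a methyl group and O4, and O4 carries H4. The reacting atoms of the alkyne are C2 and C7; those of the acid are S6, O4 and H4. The product `C[S@:6](=[O:4])/[CH:7]=[CH:2]/C#N` has C2-C7 drawn as a double bond: C2 bears the former H4 and the cyano group, C7 bears S6 and a hydrogen, and S6 and the cyano group stand trans across that bond. S6 now bears the methyl group, C7 and O4, which is drawn doubly bonded to it and has no hydrogen left. In the steps of this class two molecules meet at the saddle point; either barrier is a height above the separated molecules; energies, harmonic frequencies and geometries are from B3LYP-D3(BJ)/def2-SVP, gas phase. To the electronic barrier is added the change in zero-point energy, the energy that a molecule's vibrations keep even at absolute zero. A correction of +0.1 kcal/mol leads from this step's barrier of 4.6 kcal/mol in electronic energy to 4.7 kcal/mol with zero-point energy. Four in five of 338 counted steps of the class show a correction from -1.6 kcal/mol to -0.7 kcal/mol, median -1.3 kcal/mol; this step's correction lies over that range. Taking 1.3 kcal/mol off the electronic barrier of each of these steps gave the one with zero-point energy to within 0.6 kcal/mol in at least four cases in five: the margin to keep. 4.6 kcal/mol less 1.3 kcal/mol leaves 3.3 kcal/mol; computed: 4.7 kcal/mol; the gap, 1.4 kcal/mol, lies outside the margin.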